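The forecaster could see the structures, the bonds that change, the level and the medium. It could see no number of the calculation. I start from the same drawing: `FC(F)(F)[C:1]#[N+:9][O-:5].CCO[C:6]#[CH:3]>>CCO[c:6]1[c:1](C(F)(F)F)[n:9][o:5][cH:3]1`.

As drawn, from left to right, this step is a 1,3-dipolar cycloaddition of a nitrile oxide to an alkyne.

Partner A is `[O-:5][N+:9]#[C:1]C(F)(F)F`, which bears C1, O5 and N9, and partner B is `[CH:3]#[C:6]OCC`, which bears C3 and C6.

I read the drawing before anything else. C1 bears the trifluoromethyl group. C6 bears the ethoxy group, and C3 bears the alkyne hydrogen. C1-C6 forms and O5-C3 forms, so a ring of five atoms closes: C1, C6, C3, O5 and N9.

Now I follow the forecaster's reasoning. The forecaster reasoned that the trifluoromethyl group would pull electron density out of partner A. It reasoned that C1 would be the electrophilic end and O5 the nucleophilic one. The forecaster expected the ethoxy group to push density into partner B. In the forecaster's view C3 would be the electron-rich end and C6 would carry a partial positive charge. The forecaster concluded that the new bonds as drawn would pair like with like. It expected the overall match between the partners to keep the barrier in check, and it expected the mismatch at the ends to add some cost. The forecaster guessed a barrier height from that balance.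

Next came the lengths. The forecaster reasoned that neither end would have a clear head start. It expected only a mild imbalance between the new bonds. The forecaster reasoned that the carbon-carbon bond should run slightly ahead of the carbon-oxygen bond. It mistakenly thought a small carbon radius should favour a shorter carbon-carbon contact, though carbon's radius is in fact larger than oxygen's. The forecaster guessed its two lengths on those lines.

The position of the transition state came last. The forecaster reasoned that the strong release of energy would push that point toward the reactant side. The forecaster judged its guessed contacts to be neither very loose nor very tight, and it concluded that the transition state would be central.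

I commit to that forecast and open the calculation. The path runs in one stage, and the saddle point has a single imaginary frequency of 431i cm-1.

I take the carbon-carbon contact. The optimised structure has C1-C6 at 2.17 Å at the transition state. The forecast of 2.25 Å for C1-C6 came out 0.08 Å too long, which counts as a hit.

I turn to the carbon-oxygen contact. The same structure has O5-C3 at 2.47 Å. The forecast of 2.35 Å for O5-C3 came out 0.12 Å too short, which counts as a hit.

The closed ring has C1-C6 at 1.43 Å at the product end of the path and O5-C3 at 1.35 Å.

How far have the new bonds come at the saddle point? Charges are IAO charges and bond orders are Wiberg bond orders in the IAO basis, at B3LYP-D3(BJ)/def2-SVP. I find a C1-C6 bond order of 0.27 at the transition state and an O5-C3 bond order of 0.19. C1-C6 has made 23% of its change in bond order, and O5-C3 has made 17% of its change in bond order. On average the two forming bonds stand at 20% of their change in bond order. The blind forecast that the transition state would be central does not hold: the transition state is early.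

Inside partner A, I read an N9-O5 bond order of 1.48 at the transition state and a C1-N9 bond order of 2.09. Inside partner B, I read a C6-C3 bond order of 2.48.

Which orbital pair stands closer? The gap from the HOMO of partner A to the LUMO of partner B at B3LYP-D3(BJ)/def2-SVP, 9.7 eV, is larger than the gap from the HOMO of partner B to the LUMO of partner A at B3LYP-D3(BJ)/def2-SVP, 5.5 eV. How much charge moves? Partner B has given up 0.03 e of charge at the transition state, and partner A has taken up 0.03 e of charge at the transition state.

Now I need energies. Unless something else is named, an energy here is an electronic energy with zero-point energy at ωB97M-V/def2-TZVP on geometries from B3LYP-D3(BJ)/def2-SVP in the gas phase and a barrier is counted from the separated molecules.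

What does the bending cost? Partner A takes 16.7 kcal/mol of electronic energy to distort partner A into its transition-state shape at B3LYP-D3(BJ)/def2-SVP in the gas phase. Partner B takes 6.3 kcal/mol of electronic energy to distort partner B into its transition-state shape at B3LYP-D3(BJ)/def2-SVP in the gas phase. Between the bent partners, the calculation has an electronic interaction energy of -13.1 kcal/mol between the two distorted partners at the transition state at B3LYP-D3(BJ)/def2-SVP in the gas phase.

The step as a whole comes with a reaction energy that comes to -87.2 kcal/mol in electronic energy with zero-point energy between the separate, relaxed molecules of the two sides at ωB97M-V/def2-TZVP//B3LYP-D3(BJ)/def2-SVP in the gas phase.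

I end with the height of the climb. In the calculation, on the geometries optimised at B3LYP-D3(BJ)/def2-SVP, the saddle point's and those of the minima on both sides, the barrier in electronic energy with zero-point energy above the separated molecules in the gas phase comes to 10.1 kcal/mol at B3LYP-D3(BJ)/def2-SVP, 12.6 kcal/mol at B3LYP-D3(BJ)/def2-TZVP, 10.6 kcal/mol at PBE0-D3(BJ)/def2-SVP, 12.7 kcal/mol at PBE0-D3(BJ)/def2-TZVP and 14.3 kcal/mol at ωB97M-V/def2-TZVP. The blind forecast of 12.0 kcal/mol for the barrier in electronic energy with zero-point energy above the separated molecules at ωB97M-V/def2-TZVP//B3LYP-D3(BJ)/def2-SVP in the gas phase came out 2.3 kcal/mol too low.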